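`CC(C)/[CH:2]=[S+:6]/[O-:9].c1coc([C:3]#[CH:1])c1>>CC(C)[C@@H:2]1[S:6][O:9][CH:1]=[C:3]1c1ccco1`

`CC(C)/[CH:2]=[S+:6]/[O-:9].C[C:3]#[CH:1]>>CC(C)[C@@H:2]1[S:6][O:9][CH:1]=[C:3]1C`

Read from left to right, both reactions drawn here are of one class: each is a 1,3-dipolar cycloaddition of a sulfine (a thiocarbonyl oxide) to an alkyne.

One group is swapped between the two drawings: the 2-furyl member has a 2-furyl ring on C3 of the alkyne, and the methyl member has a methyl group on that atom. The sulfine is the same in both members. Its carbon C2 bears one hydrogen and an isopropyl group and is double-bonded to S6; S6 is bonded to O9, with the positive charge drawn on S6 and the negative charge on O9. Each alkyne is terminal: C1 bears a hydrogen and is triple-bonded to C3. In both members two bonds form, C2-C3 and O9-C1, and the sulfine adds across the alkyne through C2 and O9. No bond is drawn as breaking outright. C2-S6 drops to a single bond, and C3-C1 drops to a double bond. The changed group stands directly on C3, one of the atoms that takes on a new bond. Each product is a neutral five-membered ring running C2, S6, O9, C1, C3 and back to C2. In it, C2 keeps its isopropyl group and its hydrogen as a drawn stereocentre, C1 keeps its hydrogen, and C3 keeps the 2-furyl group in the one product and the methyl group in the other.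

The kind of energy and the medium stay the same throughout: electronic energy, in the gas phase; a barrier means, for both members, the height above the separated molecules; which barrier is the lower is said only for gaps over 1.0 kcal/mol; the energies at both levels rest on the geometries optimised at B3LYP-D3(BJ)/def2-SVP.

For the 2-furyl member the barrier at M06-2X/def2-TZVP is 22.1 kcal/mol, for the methyl member it is 24.5 kcal/mol; between the two lies a gap of 2.4 kcal/mol, the 2-furyl member being the lower.

The barriers at ωB97M-V/def2-TZVP are 21.6 kcal/mol for the 2-furyl member and 24.5 kcal/mol for the methyl member: the 2-furyl member has the lower one, by 2.9 kcal/mol.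

From M06-2X/def2-TZVP to ωB97M-V/def2-TZVP the 2-furyl member's barrier moves by -0.5 kcal/mol and the methyl member's by 0.0 kcal/mol; the gap between the two, counted as the methyl member's barrier less the 2-furyl member's, changes from +2.4 kcal/mol to +2.9 kcal/mol, by 0.5 kcal/mol.

Over 566 counted pairs, made of 461 reactions of this class, the sizes of the moves have these medians: 0.6 kcal/mol for a barrier, 0.2 kcal/mol for a gap; for eight of ten gaps the move is 0.5 kcal/mol or less; where the gap is called at M06-2X/def2-TZVP, in 259 pairs, the order holds at ωB97M-V/def2-TZVP in 251, turns in none and is too close to call in 8; the count holds this pair too.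

For a further pair of this class, the gap at ωB97M-V/def2-TZVP is estimated as the gap at M06-2X/def2-TZVP, plus or minus 0.5 kcal/mol in eight cases of ten; a barrier by itself moves by 0.6 kcal/mol in the median, at least twice as far as a gap (0.2 kcal/mol); these numbers are on the change of level alone, not on how true either level is.

For this pair the gap's move is 0.5 kcal/mol: within the 0.5 kcal/mol of eight in ten; the pair's order holds: the 2-furyl member has the lower barrier at M06-2X/def2-TZVP and at ωB97M-V/def2-TZVP.

How often such an estimate holds was counted on some computed cases of the class; for further cases it may hold less often.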